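The forecaster had the two drawn structures, the list of bonds that change, and nothing else. The reactant is `[H]/[C-:2]=[NH+:8]/[CH:1]1N[C:9](=C)[O:6]1` and the product is `[H]/[N:8]=[CH:2]/[C:9](=C)N[CH:1]=[O:6]`. No energy, no length and no charge from any calculation was at hand.

What do the drawings say? In the reactant C2 bears a formal negative charge and is doubly bonded to N8, which bears the formal positive charge. N8 is attached to C1. C1 belongs to a four-membered ring, made up of C1, a ring nitrogen, C9 and O6, and C9 carries a methylene group outside the ring. In the product the ring is gone and no formal charges are left. C9-C2 forms. C9-O6 breaks, and C1-N8 breaks. C1-O6 rises to a double bond, which leaves C1 as a formyl carbon on the former ring nitrogen.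

How high did the forecaster think the climb would be? The forecaster reasoned that opening the small ring, cancelling the separated charges and making a carbonyl group next to a conjugated chain would release a great deal of energy. It reasoned that C2 was tethered close to C9, so that the approach should cost little. The forecaster judged the bond from C1 to N8 to be weak and polarised. A barrier below those of ordinary pericyclic reactions was therefore expected.

Where on the path did it put the saddle point? The forecaster argued that so strong a driving force should bring an early transition state, with the changing bonds expected to have moved only part of the way. C1-N8 should then be stretched somewhat beyond a normal single bond, and C9-C2 was expected to be still long.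

Now the computed geometry, beginning with the new carbon-carbon bond. The optimised saddle point has C9-C2 at 2.17 Å at the transition state, against C9-C2 at 1.48 Å at the product end of the path. On this distance, the blind forecast of 2.30 Å for C9-C2 at the transition state is 0.13 Å longer than the calculated value and counts as a hit.

The next bond to ask about is the link between the ring and the nitrogen. It starts with C1-N8 at 1.47 Å at the reactant end of the path, and the saddle point shows C1-N8 at 1.63 Å at the transition state. The forecast of 1.95 Å for C1-N8 is 0.32 Å longer than the calculated value.

The ring bond to oxygen was given no length by the forecaster. In the calculation it goes from C9-O6 at 1.39 Å at the reactant end of the path to C9-O6 at 1.74 Å at the transition state. The saddle point carries a single imaginary frequency of 672i cm-1, and of the stretching of the three forming and breaking bonds in the imaginary mode, C9-O6 makes up 53%.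

How far have the bonds come? One convention is needed for that: by bond order is meant the Wiberg bond order in the IAO basis, by charge the IAO charge, at B3LYP-D3(BJ)/def2-SVP. Bond by bond, C9-C2 has covered 39% of the way to its product bond order at the transition state, C9-O6 has covered 43% of the way to its product bond order, and C1-N8 has covered 24% of the way to its product bond order. Across them, the three forming and breaking bonds have made 35% of their change in bond order on average. Regarding the place of the saddle point on the path, the blind forecast that the transition state would be early holds: the saddle point is early.

Is there any pause along the way? According to the computed path, the path runs in one stage, and along the path C9-O6 changes before C1-N8.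

What remains is the energy. The convention is this: barriers are counted from the minimum at the reactant end of the path; unless something else is named they are given in electronic energy, in the gas phase, at ωB97M-V/def2-TZVP//B3LYP-D3(BJ)/def2-SVP. The two ends of the path are separated by a reaction energy of -71.5 kcal/mol in electronic energy between the minima at the two ends of the path at ωB97M-V/def2-TZVP//B3LYP-D3(BJ)/def2-SVP in the gas phase. For the climb itself the calculation arrives at a barrier in electronic energy above the minimum at the reactant end of the path at ωB97M-V/def2-TZVP//B3LYP-D3(BJ)/def2-SVP in the gas phase that comes to 51.3 kcal/mol. The blind forecast of 18.0 kcal/mol for the barrier in electronic energy above the minimum at the reactant end of the path at ωB97M-V/def2-TZVP//B3LYP-D3(BJ)/def2-SVP in the gas phase lies 33.3 kcal/mol under the calculated value.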